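A: In `CCO[C:8]1=[CH:4][CH:1]=[CH:9][C@@H:5]1[Si:6](C)(C)C>>CCO[C:8]1=[CH:5][C@@H:9]([Si:6](C)(C)C)[CH:1]=[CH:4]1`, Si6-C5 has to break and Si6-C9 has to form, which takes the trimethylsilyl group from C5 to C9.

B: Are C5 and C9 neighbours, and what happens to the double bonds of the ring?

A: They are neighbours in the five-membered ring, and the ethoxy group stays on C8. As drawn, C5-C8 rises to a double bond and C1-C4 rises to a double bond. C9-C1 drops to a single bond, and C4-C8 drops to a single bond. As drawn, from left to right, this step is a [1,5]-sigmatropic shift of a silyl group around a cyclopentadiene ring.

B: On which geometries do the energies stand?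

A: The saddle point and the minima on both sides were optimised at B3LYP-D3(BJ)/def2-SVP. Every other level is a single point on those geometries.

B: How high is the barrier at each level, and how much does the number differ from one level to the next?

A: Energies are given in electronic energy at B3LYP-D3(BJ)/def2-SVP in the gas phase, unless something else is named, and a barrier is counted from the reactant at its lowest located minimum. For this saddle point, the barrier in electronic energy above the reactant at its lowest located minimum in the gas phase, always with the saddle point and the minima on both sides as optimised at B3LYP-D3(BJ)/def2-SVP, comes to 19.7 kcal/mol at B3LYP-D3(BJ)/def2-SVP, 17.8 kcal/mol at M06-2X/6-311+G(d,p), 17.1 kcal/mol at M06-2X/def2-TZVP, 18.2 kcal/mol at ωB97M-V/def2-TZVP, 19.9 kcal/mol at ωB97X-D/6-311+G(d,p) and 19.2 kcal/mol at ωB97X-D/def2-TZVP.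

B: Now the two ends of the path. What separates the two sides at each level?

A: The geometry's own level has a reaction energy in electronic energy between the separate, relaxed molecules of the two sides at B3LYP-D3(BJ)/def2-SVP in the gas phase that comes to 1.5 kcal/mol. The next single point has a reaction energy in electronic energy between the separate, relaxed molecules of the two sides at M06-2X/6-311+G(d,p)//B3LYP-D3(BJ)/def2-SVP in the gas phase that comes to 0.9 kcal/mol. Then comes a reaction energy in electronic energy between the separate, relaxed molecules of the two sides at M06-2X/def2-TZVP//B3LYP-D3(BJ)/def2-SVP in the gas phase that comes to 0.7 kcal/mol. After it stands a reaction energy in electronic energy between the separate, relaxed molecules of the two sides at ωB97M-V/def2-TZVP//B3LYP-D3(BJ)/def2-SVP in the gas phase that comes to 0.7 kcal/mol. Next stands a reaction energy in electronic energy between the separate, relaxed molecules of the two sides at ωB97X-D/6-311+G(d,p)//B3LYP-D3(BJ)/def2-SVP in the gas phase that comes to 0.7 kcal/mol. The last single point has a reaction energy in electronic energy between the separate, relaxed molecules of the two sides at ωB97X-D/def2-TZVP//B3LYP-D3(BJ)/def2-SVP in the gas phase that comes to 0.5 kcal/mol.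

B: Back to the barrier, in the same order of levels. What is each shift against the geometry's own level?

A: Starting with the first single point, in electronic energy in the gas phase, the change from B3LYP-D3(BJ)/def2-SVP to M06-2X/6-311+G(d,p)//B3LYP-D3(BJ)/def2-SVP lowers the barrier, counted from the reactant at its lowest located minimum, by 1.8 kcal/mol. Keeping that name and taking the other basis set, in electronic energy in the gas phase, the change from B3LYP-D3(BJ)/def2-SVP to M06-2X/def2-TZVP//B3LYP-D3(BJ)/def2-SVP lowers the barrier, counted from the reactant at its lowest located minimum, by 2.5 kcal/mol.

B: And the next name on the list?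

A: For that single point, in electronic energy in the gas phase, the change from B3LYP-D3(BJ)/def2-SVP to ωB97M-V/def2-TZVP//B3LYP-D3(BJ)/def2-SVP lowers the barrier, counted from the reactant at its lowest located minimum, by 1.5 kcal/mol.

B: That leaves two levels.

A: With the first of them, in electronic energy in the gas phase, the change from B3LYP-D3(BJ)/def2-SVP to ωB97X-D/6-311+G(d,p)//B3LYP-D3(BJ)/def2-SVP moves the barrier, counted from the reactant at its lowest located minimum, by 0.2 kcal/mol, which counts as about the same. With the second, in electronic energy in the gas phase, the change from B3LYP-D3(BJ)/def2-SVP to ωB97X-D/def2-TZVP//B3LYP-D3(BJ)/def2-SVP moves the barrier, counted from the reactant at its lowest located minimum, by 0.5 kcal/mol, which counts as about the same.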